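`C/[N:1]=[CH:4]/[CH:2]=[N+:8]=[N-:3]>>C[n:1]1[cH:4][cH:2][n:8][n:3]1`

`CC(=O)O[C:2](/[CH:4]=[N:1]/C)=[N+:8]=[N-:3]>>CC(=O)O[c:2]1[cH:4][n:1](C)[n:3][n:8]1`

One class holds both reactions shown: taken from left to right as drawn, either one is a ring closure of an alpha-diazoimine to a 1,2,3-triazole.

The single change between the two structures is the group on C2: the hydrogen member has a hydrogen atom there, the acetoxy member an acetoxy group joined to C2 through its ester oxygen. On the left-hand side of each reaction stands an open chain: a methyl group on N1, a double bond from N1 to C4, a single bond from C4 to C2, and a diazo unit of C2, N8 and N3, in which N8 bears a positive and N3 a negative formal charge. On the right-hand side stands a five-membered ring of N1, C4, C2, N8 and N3 with no formal charges, a 1,2,3-triazole. In both reactions one new bond closes that ring: N1-N3 forms, joining the imine nitrogen to the terminal diazo nitrogen. No link between two atoms is gone. N1-C4 and C2-N8 each drop to a single bond, and C4-C2 rises to a double bond. On the left-hand side, the group sits on the diazo carbon; on the right-hand side, it sits on the ring carbon between C4 and N8. C2 is itself one end of C4-C2 and stands two bonds from each end of N1-N3.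

Both reaction energies are defined alike: the difference between the reactant and the product, each at its lowest located minimum, with the left-hand side subtracted; lower means further towards the negative; at 1.0 kcal/mol or less apart, two reaction energies are too close to call; in the solvent model no structure is relaxed again: reactants and products stand as optimised in the gas phase; the reaction energies compared are electronic ones, from the single level B3LYP-D3(BJ)/def2-SVP.

In the gas phase the reaction energy of the hydrogen member is -22.2 kcal/mol and that of the acetoxy member -30.1 kcal/mol: the acetoxy member is lower in reaction energy by 7.9 kcal/mol.

Taken in a conductor-like polarizable continuum model of toluene, the reaction energy is -24.5 kcal/mol in the hydrogen member's case and -31.7 kcal/mol in the acetoxy member's; the difference comes to 7.2 kcal/mol, and the lower value belongs to the acetoxy member.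

Run the acetoxy member's reaction forwards and the hydrogen member's backwards, on paper: the energy of that exchange is the acetoxy member's reaction energy less the hydrogen member's.

Putting the conductor-like model of toluene in place of the gas phase shifts the hydrogen member's reaction energy by -2.3 kcal/mol and the acetoxy member's by -1.6 kcal/mol: the difference goes from -7.9 kcal/mol to -7.2 kcal/mol, a change of 0.7 kcal/mol.

For this class the count runs over 31 pairs, which draw on 31 reactions: the median shift of a reaction energy is 2.3 kcal/mol in size, the median change of a difference 0.5 kcal/mol; eight in ten differences change by 0.8 kcal/mol or less; a lower member can be named in the gas phase in 23 pairs: in the conductor-like model of toluene the same member is lower in 23, the other in none, and the call is too close in none; this pair is part of that count.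

In the case of one more pair from this class, take the difference in the conductor-like model of toluene to be its value in the gas phase: within 0.8 kcal/mol of that value eight times out of ten; in 23 of the 23 ranked pairs the lower member stays the same; for a single reaction energy the median shift is 2.3 kcal/mol, two times the difference's 0.5 kcal/mol or more; the accuracy of the continuum model is not what these counts test.

Carried over unchanged, this pair's difference would be off by 0.7 kcal/mol, within the 0.8 kcal/mol allowed; and the acetoxy member keeps the lower reaction energy from the gas phase to the conductor-like model of toluene.

How often such an estimate holds was counted on some computed cases of the class; for further cases it may hold less often.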